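Bonds to break and make in `CC(C)[C@@H]1[C@H](C)[C@@H:7]2[CH:5]=[CH:6][C@H:1]1[N:3]=[N:4]2>>CC(C)[C@@H]1[C@H](C)[CH:7]=[CH:5][CH:6]=[CH:1]1.[N:4]#[N:3]`: C7-N4 and N3-C1 are the two that break, and no pair of atoms that was apart gets a new bond. The reactant is a six-membered carbon ring with C1, C6, C5 and C7 in a row, C5 and C6 double-bonded to each other. Two further ring carbons complete the ring between C7 and C1. C1 and C7 are also linked across that ring by the nitrogen pair, whose two atoms are double-bonded to each other. Counting through the nitrogens gives two further six-membered rings. The ring carbon next to C1 bears an isopropyl group, and the ring carbon next to C7 bears a methyl group; those two carbons are bonded to each other. C1 and C7 each carry one hydrogen. With both carbon-nitrogen bonds gone, the nitrogen pair leaves as dinitrogen, N4-N3 rising to a triple bond. In the six-membered carbon ring left behind, C7-C5 and C1-C6 each rise to a double bond and C6-C5 drops to a single bond.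

This reaction's class has a card (the numbers of one class's reactions, counted together), which rests on 37 reactions of our own computing; each is, as drawn, a retro-Diels-Alder loss of dinitrogen from the bridged adduct of an azine and an alkene or allene; these reactions all start from the adduct of 3-methyl-1,2,4,5-tetrazine, pyridazine or a 1,2,4-triazine, and ethene, a monosubstituted alkene, a 1,2-disubstituted alkene, a 1,1-disubstituted alkene or a cyclopropene; they have 9 to 12 non-hydrogen atoms in all. The level is ωB97M-V/def2-TZVP//B3LYP-D3(BJ)/def2-SVP in the gas phase, the energies are electronic, and a barrier counts from the minimum at the reactant end of the path. The barriers on the card centre on a median of 10.0 kcal/mol and, for eight of ten, stay between 8.8 kcal/mol and 11.4 kcal/mol. The card checks itself: one member is left out and estimated by the median of the rest, and so each in turn; the mean miss is 0.8 kcal/mol, and for 92% of the members the estimate comes within two kcal/mol. Estimated from the other members alone, this reaction's barrier is 10.0 kcal/mol. 10.4 kcal/mol is the barrier from this reaction's own calculation. The range of eight in ten of the card's barriers has this one inside it. The estimate came out 0.4 kcal/mol too low, a miss smaller than the card's mean error of 0.8 kcal/mol. Of the two breaking bonds the card counts, in each reaction, the shorter and the longer; at the saddle point, the shorter breaking bond (C7-N4 here): between 1.79 Å and 1.82 Å in eight of ten of the card's reactions, 1.81 Å by the card's estimate, 1.82 Å in the calculation; the longer breaking bond (N3-C1 here): between 1.81 Å and 1.84 Å in eight of ten of the card's reactions, 1.83 Å by the card's estimate, 1.83 Å in the calculation.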